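`C=CC[N+:1](=[CH2:4])[O-:9].CO[C:8](C)=[CH2:3]`

Student: How high is the barrier when these two molecules close to the five-membered ring, and what does the transition state look like?

Tutor: Let me begin with a forecaster who saw only the drawn structures. The forecaster thought of a single cycloaddition event in which both new bonds would be made through one transition state. The forecaster reasoned that the occupied orbital of the alkene partner should meet the empty orbital of the other partner. It reasoned that the pairing of ends asked for here would be the mismatched one, so the orbital pull on either bond should be weakened. The two new bonds were therefore expected to be fairly balanced. For the remaining difference the forecaster reasoned that the carbon bearing the methyl and methoxy groups should bond more reluctantly, so that C4-C8 would be the longer of the two contacts and O9-C3 the more advanced. On the barrier, the forecaster thought that the mismatch should push it up and that the general ease of such additions to this kind of alkene should pull it down. Counted from the preformed complex, the transition state was expected to be neither early nor late.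

Now the structures themselves. To fix the names, partner A is `C=CC[N+:1](=[CH2:4])[O-:9]`, which bears N1, C4 and O9, and partner B is `[CH2:3]=[C:8](C)OC`, which bears C3 and C8. In the drawing, C4-C8 forms and O9-C3 forms, and this closes a ring out of N1, C4, C8, C3 and O9. In the product `C=CC[N:1]1[CH2:4][C@@:8](C)(OC)[CH2:3][O:9]1`, C8 carries a methyl group and a methoxy group beside its two ring neighbours, while N1 keeps its allyl arm. The drawn double bond C4-N1 drops to a single bond, and C8-C3 drops to a single bond as well. The reacting atoms form a ring of five atoms at the saddle point, and this is the endo path. Endo and exo go by the alkene's methyl group here, and not by its ether group.

What does the geometry look like there? The optimised saddle point has C4-C8 measuring 2.12 Å at the transition state. The forecast of 2.32 Å for C4-C8 is 0.20 Å longer than the calculated value. The other contact in the same structure is O9-C3 measuring 2.08 Å. On that oxygen-carbon contact, the forecast of 2.12 Å for O9-C3 is 0.04 Å longer than the calculated value and counts as a hit. For scale, the finished ring shows C4-C8 measuring 1.55 Å at the product end of the path and O9-C3 measuring 1.42 Å.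

Distances tell only part of it, and bond orders tell how much bonding is already there. A word on definitions: the bond orders are of Wiberg's kind, in the IAO basis and the charges are IAO charges, at B3LYP-D3(BJ)/def2-SVP. For the two new bonds, the bond order of C4-C8 at the transition state, 0.43, and that of O9-C3, 0.39, are about the same. The same structure shows a bond order of 1.32 for C4-N1 at the transition state and a bond order of 1.41 for C8-C3. Counted as progress, the two forming bonds have made 43% of their change in bond order on average. The calculation also returns a synchronicity of 0.95 at the transition state, and the path has a single stage. As to where on the path this saddle point lies, the blind forecast that the transition state would be central holds: this is a central transition state.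

Does charge pass between the molecules? In the computed structure, partner B has given up 0.05 e of charge at the transition state.

That leaves your question about the height. The convention comes before any energy: barriers are counted from the complex of the two partners; unless something else is named they are given in electronic energy, in the gas phase, at ωB97M-V/def2-TZVP//B3LYP-D3(BJ)/def2-SVP. One way into the energy is to ask what each molecule pays to reach its shape at the saddle point and what the pair gets back: the 19.4 kcal/mol of electronic energy to distort partner A, the 13.8 kcal/mol of electronic energy to distort partner B and the electronic interaction energy of -17.0 kcal/mol between them add up to the barrier of 16.2 kcal/mol in electronic energy above the separated molecules at B3LYP-D3(BJ)/def2-SVP in the gas phase. From the complex, the climb is a barrier in electronic energy above the complex of the two partners at ωB97M-V/def2-TZVP//B3LYP-D3(BJ)/def2-SVP in the gas phase that comes to 27.5 kcal/mol. Set against that number, the blind forecast of 15.5 kcal/mol for the barrier in electronic energy above the complex of the two partners at ωB97M-V/def2-TZVP//B3LYP-D3(BJ)/def2-SVP in the gas phase lies 12.0 kcal/mol under the calculated value.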